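`CC[C:2]([O:9][CH2:7][CH:6]=[CH2:3])=[CH2:5]>>CC[C:2](=[O:9])[CH2:5][CH2:3][CH:6]=[CH2:7]`

`CCO[C:2]([O:9][CH2:7][CH:6]=[CH2:3])=[CH2:5]>>CCO[C:2](=[O:9])[CH2:5][CH2:3][CH:6]=[CH2:7]`

The two reactions shown share their class: either one, taken from left to right as drawn, is a Claisen-type [3,3]-sigmatropic rearrangement of an allyl vinyl or allyl aryl ether, sulfide or amine.

The same six atoms, C2, O9, C7, C6, C3 and C5, carry the change in both reactions, and the ethyl member and the ethoxy member change the same bonds. On the left-hand side, O9 joins C2 to the allyl chain at C7; C2 is double-bonded to C5, and C6 to C3. On the right-hand side, the ethyl member is a ketone and the ethoxy member an ester, each with a terminal alkene on its chain. The right-hand side has the new bond C5-C3, and O9-C7 is gone. C2-O9 rises to a double bond and C5-C2 drops to a single bond. C7-C6 rises to a double bond and C6-C3 drops to a single bond. The one changed group is on C2: ethyl in the ethyl member, ethoxy in the ethoxy member. On both sides it sits directly on C2, an atom whose bonds change.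

Structures are not part of the comparison: reactants and products are those optimised at B3LYP-D3(BJ)/def2-SVP for both levels; the four reaction energies are electronic energies, computed for the gas phase; lower means further towards the negative; at 1.0 kcal/mol or less apart, two reaction energies are too close to call; a reaction energy is, for both members, the difference between the reactant and the product, each at its lowest located minimum, left-hand side subtracted from right-hand side.

The reaction energies at B3LYP/def2-SVP are -19.8 kcal/mol (the ethyl member) and -36.4 kcal/mol (the ethoxy member): a difference of 16.6 kcal/mol, and the ethoxy member lies lower.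

For the reaction energy at B3LYP-D3(BJ)/def2-SVP the calculation returns -20.1 kcal/mol for the ethyl member and -35.9 kcal/mol for the ethoxy member, so that the ethoxy member lies 15.8 kcal/mol lower.

Run the ethoxy member's reaction forwards and the ethyl member's backwards, on paper: the energy of that exchange is the ethoxy member's reaction energy less the ethyl member's.

The step from B3LYP/def2-SVP to B3LYP-D3(BJ)/def2-SVP changes the reaction energy of the ethyl member by -0.3 kcal/mol and that of the ethoxy member by +0.5 kcal/mol; the difference reads -16.6 kcal/mol at B3LYP/def2-SVP and -15.8 kcal/mol at B3LYP-D3(BJ)/def2-SVP and so changes by 0.8 kcal/mol.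

For 1,479 pairs from 1,517 reactions of the class, a reaction energy shifts by 1.5 kcal/mol in the median, a difference by 0.7 kcal/mol (sizes only); eight in ten differences change by 1.5 kcal/mol at most; a lower member can be named at B3LYP/def2-SVP in 1,088 pairs: at B3LYP-D3(BJ)/def2-SVP the same member is lower in 931, the other in 5, and the call is too close in 152; that count includes this pair.

If a further pair from the class is to be judged, estimate the difference at B3LYP-D3(BJ)/def2-SVP by the one at B3LYP/def2-SVP; eight times out of ten the two lie within 1.5 kcal/mol; the ranking is kept in 931 of 1,088 ranked pairs; for a single reaction energy the median shift is 1.5 kcal/mol, two times the difference's 0.7 kcal/mol or more; the accuracy of either level is not what these counts test.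

Held against that rule, this pair's difference changes by 0.8 kcal/mol, within the rule's 1.5 kcal/mol; at B3LYP/def2-SVP as at B3LYP-D3(BJ)/def2-SVP, the lower reaction energy belongs to the ethoxy member.

How often such an estimate holds was counted on some computed cases of the class; for further cases it may hold less often.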